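`C[C:3]#[N+:2][O-:6].CO/[CH:4]=[CH:5]/[N+](=O)[O-]`

Let us start with the ring of five reacting atoms at the saddle point: O6, N2, C3 from one molecule, C4 and C5 from the other. On the left of the board we have `C[C:3]#[N+:2][O-:6]`, a linear unit with a methyl group on C3, a formal positive charge on N2 and a formal negative charge on O6. Next to it stands `CO/[CH:4]=[CH:5]/[N+](=O)[O-]`, an alkene with a methoxy group on C4 and a nitro group on C5. The product is `CO[C@H:4]1[C:3](C)=[N:2][O:6][C@@H:5]1[N+](=O)[O-]`. Reading across the arrow, two bonds form: C3-C4 is a new bond and O6-C5 is a new bond. The triple bond C3-N2 drops to a double bond, and the double bond C4-C5 drops to a single bond. The methoxy carbon ends up next to C3, the nitro carbon next to O6.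

Now we ask what this step costs. How high is the saddle point above the two molecules, and what comes back once the product is made? Before any number goes on the board we fix our convention: the level is B3LYP-D3(BJ)/def2-SVP in the gas phase and the energies are given in electronic energy, unless something else is named; a barrier is counted from the separated molecules. Every geometry we use was optimised there, and every other level is a single point on those structures.

At the geometry's own level we write down a 13.0 kcal/mol barrier in electronic energy above the separated molecules at B3LYP-D3(BJ)/def2-SVP in the gas phase. The product side enters as a reaction energy of -34.3 kcal/mol in electronic energy between the separate, relaxed molecules of the two sides at B3LYP-D3(BJ)/def2-SVP in the gas phase.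

What does the dispersion term do to the climb? Here at B3LYP-D3(BJ)/def2-SVP, in electronic energy, the D3(BJ) dispersion term lowers the barrier, counted from the separated molecules, by 7.1 kcal/mol. With that term left out we have a 20.1 kcal/mol barrier in electronic energy above the separated molecules at B3LYP/def2-SVP//B3LYP-D3(BJ)/def2-SVP in the gas phase.

Next we change the basis set and keep the plain functional. The calculation then gives an 18.7 kcal/mol barrier in electronic energy above the separated molecules at B3LYP/6-31G(d)//B3LYP-D3(BJ)/def2-SVP in the gas phase. Against our starting level, going from B3LYP-D3(BJ)/def2-SVP to B3LYP/6-31G(d)//B3LYP-D3(BJ)/def2-SVP, in electronic energy in the gas phase, raises the barrier, counted from the separated molecules, by 5.7 kcal/mol.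

Now the other family of levels. What does the same saddle point cost there? We find a 16.7 kcal/mol barrier in electronic energy above the separated molecules at ωB97X-D/def2-SVP//B3LYP-D3(BJ)/def2-SVP in the gas phase, and going from B3LYP-D3(BJ)/def2-SVP to ωB97X-D/def2-SVP//B3LYP-D3(BJ)/def2-SVP, in electronic energy in the gas phase, raises the barrier, counted from the separated molecules, by 3.8 kcal/mol. The reaction energy beside it is a reaction energy of -40.5 kcal/mol in electronic energy between the separate, relaxed molecules of the two sides at ωB97X-D/def2-SVP//B3LYP-D3(BJ)/def2-SVP in the gas phase.

One line remains on the board, the triple-zeta single point. It yields a 20.2 kcal/mol barrier in electronic energy above the separated molecules at ωB97X-D/def2-TZVP//B3LYP-D3(BJ)/def2-SVP in the gas phase. Set against the level of the geometry, going from B3LYP-D3(BJ)/def2-SVP to ωB97X-D/def2-TZVP//B3LYP-D3(BJ)/def2-SVP, in electronic energy in the gas phase, raises the barrier, counted from the separated molecules, by 7.2 kcal/mol.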